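What sits at the reacting atoms? In acetamide, `C[C:8](N)=[O:7]`, the carbonyl carbon C8 bears a methyl group and an amino group, and O7 is its double-bonded oxygen. In ethanol, `C[CH2:6]O`, the carbon C6 bears a methyl group, a hydroxyl group and two hydrogens, and one of those two hydrogens is called H6 here. Now read the whole step as drawn: `C[C:8](N)=[O:7].C[CH2:6]O>>C[C@@:8](N)([OH:7])[C@H:6](C)O`. The steps of one class all share one pattern of changing bonds between the same elements; in this step a carbon-carbon bond forms, a hydrogen-oxygen bond forms, a carbon-hydrogen bond breaks and a carbon-oxygen double bond becomes a single bond; the members are steps that start from two molecules, taken from a public data set and computed anew. In the steps of one class the same bonds change and the same ones share an atom; the members have at most 10 non-hydrogen atoms.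

Which atoms do you follow here? Four of them: C6, H6, C8 and O7. Which hydrogen of ethanol takes part? The one on C6, the carbon that carries the hydroxyl group; the oxygen of that group has no label. Where does H6 end up? On O7: C6-H6 breaks and H6-O7 forms. And what does C6 bond to in its place? To C8: C6-C8 forms, and C8-O7 drops to a single bond. At the saddle point the reacting atoms form a ring of four atoms, running C6, C8, O7, H6. What is new in the product, `C[C@H:6](O)[C@:8](C)(N)[OH:7]`? C8 now has four neighbours: the methyl group, the amino group, C6 and a hydroxyl group made of O7 and the former H6. C6 bears C8 where H6 stood. Both C8 and C6 are drawn with a defined configuration.

In this class two molecules meet at the saddle point; level, geometries and harmonic frequencies: B3LYP-D3(BJ)/def2-SVP; ideal gases, 298.15 K, 1 atm each; barriers count from the separated molecules. A free energy of activation holds more than the electronic barrier: the changes in zero-point energy and thermal enthalpy, and the entropy change times minus the temperature. This step's barrier goes from 73.2 kcal/mol in electronic energy to 83.1 kcal/mol in free energy: by +9.9 kcal/mol. By itself the entropy term is +13.0 kcal/mol: two molecules that moved freely are one unit at the saddle point, and that motion is now vibration. Counted over 86 of the class's steps, the correction has a median of +9.3 kcal/mol; the middle four fifths reach from +7.4 kcal/mol to +10.7 kcal/mol; the step told here lies inside that range. For a further step of the class: its electronic barrier plus 9.3 kcal/mol, margin 1.9 kcal/mol: enough in at least four of five counted steps. The rule's answer for this step is 82.5 kcal/mol, the calculated barrier 83.1 kcal/mol; they part by 0.6 kcal/mol: inside the margin.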